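`[CH2:3]=[N+:6]=[N-:5].N#Cc1cccc([C:9]#[CH:8])c1>>N#Cc1cccc([C:9]2=[CH:8][N:5]=[N:6][CH2:3]2)c1`

`[CH2:3]=[N+:6]=[N-:5].c1coc([C:9]#[CH:8])n1>>c1coc([C:9]2=[CH:8][N:5]=[N:6][CH2:3]2)n1`

Each of the two reactions drawn here, read from left to right, is a 1,3-dipolar cycloaddition of a diazo compound to an alkyne.

What stays the same in both reactions is the diazomethane partner, its carbon C3 carrying two hydrogens and joined to the central nitrogen N6, which is joined in turn to the terminal nitrogen N5. The reacting part of the alkyne is also common to both members: a triple bond C9-C8, with a hydrogen on C8. In each reaction two new bonds form, C3-C9 and N5-C8. C3-N6 drops to a single bond, C9-C8 is drawn triple in the alkyne and double in the product, and no bond is drawn as breaking. The one change is the group on C9, an atom that takes on a new bond. In the 3-cyanophenyl member that group is a benzene ring joined to C9, with a cyano group at a meta position. In the oxazol-2-yl member it is a five-membered ring of three carbons, one oxygen and one nitrogen, joined to C9 through the carbon between oxygen and nitrogen. Each product is a five-membered ring running C3, N6, N5, C8, C9, with double bonds N6-N5 and C9-C8, C3 as its methylene carbon, and the varied group on C9.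

The geometries come from B3LYP-D3(BJ)/def2-SVP for both levels; which barrier is the lower is said only for gaps over 1.0 kcal/mol; for either member a barrier is the height above the separated molecules; all barriers here are electronic energies in the gas phase. The 3-cyanophenyl member's barrier stands at 14.0 kcal/mol and the oxazol-2-yl member's at 8.0 kcal/mol at B3LYP-D3(BJ)/def2-SVP; the oxazol-2-yl member's is the lower by 6.0 kcal/mol. At B3LYP-D3(BJ)/def2-TZVP the calculation gives 16.0 kcal/mol for the 3-cyanophenyl member and 10.3 kcal/mol for the oxazol-2-yl member; between the two lies a gap of 5.7 kcal/mol, the oxazol-2-yl member being the lower. The change from B3LYP-D3(BJ)/def2-SVP to B3LYP-D3(BJ)/def2-TZVP moves the 3-cyanophenyl member's barrier by +2.0 kcal/mol and the oxazol-2-yl member's by +2.3 kcal/mol: the gap (the oxazol-2-yl member's barrier less the 3-cyanophenyl member's) goes from -6.0 kcal/mol to -5.7 kcal/mol and so moves by 0.3 kcal/mol. Taking the counted pairs of the class together, 327 pairs of 313 reactions, a barrier's move has a median size of 2.4 kcal/mol, a gap's move one of 0.4 kcal/mol, and eight of ten gaps move by no more than 1.0 kcal/mol; 226 of the pairs have a gap that is called at B3LYP-D3(BJ)/def2-SVP: at B3LYP-D3(BJ)/def2-TZVP the order is kept in 201 of these, turned round in 1 and too close to call in 24; this pair is one of those counted. For a further pair of this class, carry the gap over from B3LYP-D3(BJ)/def2-SVP to B3LYP-D3(BJ)/def2-TZVP unchanged and allow 1.0 kcal/mol, which covers eight cases of ten; a barrier by itself moves by 2.4 kcal/mol in the median, at least twice as far as a gap (0.4 kcal/mol); how true either level is lies outside these numbers. Worked on this pair: a move of 0.3 kcal/mol, within the allowance of 1.0 kcal/mol; the oxazol-2-yl member has the lower barrier at B3LYP-D3(BJ)/def2-SVP and at B3LYP-D3(BJ)/def2-TZVP alike: the order holds.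

How often such an estimate holds was counted on some computed cases of the class; for further cases it may hold less often.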